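Let me start with the drawing. The reaction is `c1ccc([N+:6](=[CH2:9])[O-:3])cc1.C/[CH:1]=[CH:2]/C>>C[C@H:1]1[CH2:9][N:6](c2ccccc2)[O:3][C@@H:2]1C`. The dipole is `c1ccc([N+:6](=[CH2:9])[O-:3])cc1`. Its carbon C9 is a bare methylene end, with two hydrogens and nothing else. Its nitrogen N6 carries the phenyl ring and sits between C9 and O3. The partner is `C/[CH:1]=[CH:2]/C`, and each alkene carbon, C1 and C2, holds one methyl group and one hydrogen. Two bonds form: C9-C1 and O3-C2. C9-N6 drops to a single bond, and so does C1-C2. The reacting atoms make a ring of five.

Now the one change. In the second member the partner is `C/[CH:1]=[CH:2]/C(F)(F)F`. The methyl group on C2 gives way to a trifluoromethyl group. C1 keeps its methyl group, and the dipole stays as it is. So the change sits directly on an atom that gains a bond, the carbon that takes O3.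

What would one guess from this alone? The forecaster reasoned that the trifluoromethyl group would draw electron density out of the alkene and sink its vacant orbital. It reasoned that the occupied orbital of the dipole would then meet that vacant orbital in a stronger interaction. It judged that this electronic gain should outweigh the cost of the group's size. The forecaster expected the trifluoromethyl member to have the lower barrier. The forecaster thought the dipole only moderately nucleophilic. It reasoned from that to a figure for the gap.

The level is ωB97M-V/def2-TZVP//B3LYP-D3(BJ)/def2-SVP in the gas phase, the energies are given in electronic energy and a barrier is counted from the separated molecules, unless something else is named. Where a member can go endo or exo, its exo transition state is the one taken; the endo paths are not compared here. Endo and exo go by the alkene's methyl group here, and not by the group that is varied. On the direction, the blind forecast that the trifluoromethyl member would have the lower barrier holds: the barrier in electronic energy above the separated molecules at ωB97M-V/def2-TZVP//B3LYP-D3(BJ)/def2-SVP in the gas phase for the methyl member, 12.3 kcal/mol, is higher than that for the trifluoromethyl member, 10.7 kcal/mol. For the size of the gap, the blind forecast of 2.5 kcal/mol for the gap by which the trifluoromethyl member would lie below the other, both barriers taken in electronic energy above the separated molecules at ωB97M-V/def2-TZVP//B3LYP-D3(BJ)/def2-SVP in the gas phase, came out 0.9 kcal/mol too large, which counts as a hit. I note the difference for the change on C2: the barrier in electronic energy above the separated molecules at ωB97M-V/def2-TZVP//B3LYP-D3(BJ)/def2-SVP in the gas phase of the trifluoromethyl member lies 1.6 kcal/mol below that of the methyl member.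

Next I look at each transition state. The bond orders are of Wiberg's kind, in the IAO basis, at B3LYP-D3(BJ)/def2-SVP. The transition state is early in both members. I ask about O3-C2, the bond at the carbon with the changed group. Then I ask about C9-C1, at the other alkene carbon. Then I ask how evenly the two bonds change. The two members are about the same in the mean share of their change in bond order that the two forming bonds have made, the share of its change in bond order that C9-C1 has made, the share of its change in bond order that O3-C2 has made and the synchronicity, all at the transition state.

Now the end of the step. The ring is closed in `C[C@H:1]1[CH2:9][N:6](c2ccccc2)[O:3][C@@H:2]1C` and in `C[C@H:1]1[CH2:9][N:6](c2ccccc2)[O:3][C@@H:2]1C(F)(F)F`, each with the five ring atoms C1, C2, O3, N6 and C9. For the whole step, the reaction energy in electronic energy between the separate, relaxed molecules of the two sides at ωB97M-V/def2-TZVP//B3LYP-D3(BJ)/def2-SVP in the gas phase for the methyl member, -40.0 kcal/mol, is lower than that for the trifluoromethyl member, -37.7 kcal/mol.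

One thing stays to check. For a second pair of barriers, the barrier in electronic energy above the separated molecules at B3LYP-D3(BJ)/def2-SVP in the gas phase for the trifluoromethyl member, 3.6 kcal/mol, is lower than that for the methyl member, 6.2 kcal/mol.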